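What can be said before any calculation? Start with the two molecules as drawn. In `c1ccc([C:8]#[N+:6][CH2-:9])cc1` a chain of three atoms runs C8, N6, C9. C8 bears a phenyl ring and is joined to N6 by a triple bond, N6 carries the formal positive charge, and C9 is a methylene end with the formal negative charge. In `Fc1ccc([C:4]#[CH:3])cc1` the triple bond runs between C4 and C3. C4 bears a para-fluorophenyl ring, and C3 bears only a hydrogen.

Each end of the chain can meet each end of the triple bond, so two pairings exist. Which bonds does each one make? One pairing is drawn as `c1ccc([C:8]#[N+:6][CH2-:9])cc1.Fc1ccc([C:4]#[CH:3])cc1>>Fc1ccc([C:4]2=[CH:3][CH2:9][N:6]=[C:8]2c2ccccc2)cc1`: C8 joins C4 and C9 joins C3. Here the carbon with the phenyl ring meets the carbon with the fluorophenyl ring, and the path goes by the name substituted carbon at substituted carbon. The other pairing is drawn as `c1ccc([C:8]#[N+:6][CH2-:9])cc1.Fc1ccc([C:4]#[CH:3])cc1>>Fc1ccc([C:4]2=[CH:3][C:8](c3ccccc3)=[N:6][CH2:9]2)cc1`: C8 joins C3 and C9 joins C4. Its name is substituted carbon at unsubstituted carbon. Both products are five-membered rings with one nitrogen. In both products C4-C3 and C8-N6 are double bonds of the ring. In `Fc1ccc([C:4]2=[CH:3][CH2:9][N:6]=[C:8]2c2ccccc2)cc1` the two aryl rings stand on neighbouring ring atoms, and in `Fc1ccc([C:4]2=[CH:3][C:8](c3ccccc3)=[N:6][CH2:9]2)cc1` the ring atom C3 stands between them.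

Can the structures alone say which pairing has the smaller barrier? The forecaster reasoned that C9 would be the nucleophilic end of the chain, which is probably mistaken: in a nitrile ylide of this kind that end is usually the nitrile carbon, C8. The forecaster thought that the empty orbital of the alkyne would have its larger coefficient on C3. On those premises, the forecaster argued that the filled orbital at C9 should pair with that empty orbital at C3. The forecaster expected that the substituted carbon at substituted carbon path would have the lower barrier. The forecaster reasoned that the other path would keep the two aryl rings apart, and that this would offset the orbital term in part. The forecaster expected that a gap would remain between the two barriers.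

The level here is ωB97M-V/def2-TZVP//B3LYP-D3(BJ)/def2-SVP in the gas phase and the kind of energy electronic energy, save where another is named; a barrier is measured from the separated molecules. The order of the two barriers comes up now: the blind forecast that the substituted carbon at substituted carbon path would have the lower barrier holds: the barrier in electronic energy above the separated molecules at ωB97M-V/def2-TZVP//B3LYP-D3(BJ)/def2-SVP in the gas phase on the substituted carbon at substituted carbon path, 6.5 kcal/mol, is lower than that on the substituted carbon at unsubstituted carbon path, 8.6 kcal/mol. On the size of the difference, the blind forecast of 2.5 kcal/mol for the gap by which the substituted carbon at substituted carbon path would lie below the other, both barriers taken in electronic energy above the separated molecules at ωB97M-V/def2-TZVP//B3LYP-D3(BJ)/def2-SVP in the gas phase, came out 0.4 kcal/mol too large, which counts as a hit. What is the gap by itself? The barrier in electronic energy above the separated molecules at ωB97M-V/def2-TZVP//B3LYP-D3(BJ)/def2-SVP in the gas phase of the substituted carbon at unsubstituted carbon path lies 2.1 kcal/mol above that of the substituted carbon at substituted carbon path. The substituted carbon at substituted carbon path is favoured over the substituted carbon at unsubstituted carbon path, of the paths computed.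

Barriers leave the saddle points themselves unexamined. What has to be known there is how the new bonds stand. By bond order is meant the Wiberg bond order in the IAO basis, by charge the IAO charge, at B3LYP-D3(BJ)/def2-SVP. C8-C4 has covered 16% of the way to its product bond order at the transition state of the substituted carbon at substituted carbon path, and C9-C3 has covered 22% of the way to its product bond order. The rival pairing comes next: C8-C3 has covered 22% of the way to its product bond order at the transition state of the substituted carbon at unsubstituted carbon path, and C9-C4 has covered 15% of the way to its product bond order. Does either saddle point stand close to its product? The transition state is early in both paths.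

Do the two carbons of the alkyne differ in charge at these saddle points? The calculation places a charge of -0.06 e on C4 at the transition state of the substituted carbon at substituted carbon path, beside a charge of -0.24 e on C3. The rival saddle point has a charge of -0.07 e on C4 at the transition state of the substituted carbon at unsubstituted carbon path, beside a charge of -0.22 e on C3. And the two ends of the chain? The two paths are about the same in the charge on C8 and the charge on C9, all at the transition state.

Do the two products differ in energy as well? The reaction energy in electronic energy between the separate, relaxed molecules of the two sides at ωB97M-V/def2-TZVP//B3LYP-D3(BJ)/def2-SVP in the gas phase on the substituted carbon at unsubstituted carbon path, -96.8 kcal/mol, is lower than that on the substituted carbon at substituted carbon path, -95.0 kcal/mol. One comparison of barriers remains: the barrier in electronic energy above the separated molecules at B3LYP-D3(BJ)/def2-SVP in the gas phase on the substituted carbon at substituted carbon path, 3.2 kcal/mol, is lower than that on the substituted carbon at unsubstituted carbon path, 4.9 kcal/mol.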